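How high is the barrier of the step `c1cncc([Se:5]c2cccnc2)c1.C[C:1](=[O:6])[O:3][OH:8]>>c1cncc([Se:5](c2cccnc2)=[O:8])c1.C[C:1]([OH:6])=[O:3]`, and how many numbers go by that name?

Answer. Two bonds have to form, Se5-O8 and H8-O6, and two have to break, O8-H8 and O8-O3. The selenium atom Se5 of `c1cncc([Se]c2cccnc2)c1` takes up the oxygen O8 of `C[C:1](=[O:6])[O:3][OH:8]`, O8 gives up its links to O3 and to H8, and H8 ends on O6. O3 and O6 stay on C1 throughout: in the same step, O3-C1 rises to a double bond and C1-O6 drops to a single bond. The two six-membered rings of the selenide stay as drawn. As drawn, from left to right, this step is an oxidation of a selenide to the selenoxide by a peracid.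

What remains to be settled is a height. How far above the starting molecules lies the saddle point through which these changes pass? Does that height stay the same when the kind of energy is changed? And when the level of theory is changed on the same geometries?

Barriers are counted from the separated molecules; unless something else is named they are given in electronic energy, in the gas phase, at ωB97M-V/def2-TZVP//B3LYP-D3(BJ)/def2-SVP. That convention is the starting point, and the calculation gives a barrier of 16.4 kcal/mol in electronic energy above the separated molecules at ωB97M-V/def2-TZVP//B3LYP-D3(BJ)/def2-SVP in the gas phase.

Now the kinds of energy, one at a time, for the same saddle point. Zero-point energy enters next, and the step then has a barrier of 15.9 kcal/mol in electronic energy with zero-point energy above the separated molecules at ωB97M-V/def2-TZVP//B3LYP-D3(BJ)/def2-SVP in the gas phase. With enthalpy, the saddle point stands at a barrier of 16.1 kcal/mol in enthalpy above the separated molecules at ωB97M-V/def2-TZVP//B3LYP-D3(BJ)/def2-SVP in the gas phase. Two of these kinds can also be set beside the electronic energy at the level of the geometries. At B3LYP-D3(BJ)/def2-SVP in the gas phase, electronic energy with zero-point energy in place of electronic energy moves the barrier, counted from the separated molecules, by 0.5 kcal/mol, which counts as about the same. At B3LYP-D3(BJ)/def2-SVP in the gas phase, enthalpy in place of electronic energy moves the barrier, counted from the separated molecules, by 0.3 kcal/mol, which counts as about the same.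

The free energy of activation is the difference in Gibbs energy between the saddle point and the separated reactants, in a chosen standard state at a chosen temperature, with the thermal terms of vibration, rotation and translation included. With every mode harmonic, the step has a barrier of 26.2 kcal/mol in free energy (harmonic, 1 atm) above the separated molecules at ωB97M-V/def2-TZVP//B3LYP-D3(BJ)/def2-SVP in the gas phase. The low modes treated after Grimme give a barrier of 28.4 kcal/mol in free energy (low modes after Grimme, 1 atm) above the separated molecules at ωB97M-V/def2-TZVP//B3LYP-D3(BJ)/def2-SVP in the gas phase. Last comes the standard state. With harmonic modes the step then has a barrier of 24.3 kcal/mol in free energy (harmonic, 1 M) above the separated molecules at ωB97M-V/def2-TZVP//B3LYP-D3(BJ)/def2-SVP in the gas phase. With the low modes after Grimme it has a barrier of 26.5 kcal/mol in free energy (low modes after Grimme, 1 M) above the separated molecules at ωB97M-V/def2-TZVP//B3LYP-D3(BJ)/def2-SVP in the gas phase.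

Now the level of theory, on unchanged geometries. On the geometries optimised at B3LYP-D3(BJ)/def2-SVP, the saddle point's and those of the minima on both sides, the barrier in electronic energy above the separated molecules in the gas phase comes to 4.1 kcal/mol at B3LYP-D3(BJ)/def2-SVP, 8.4 kcal/mol at PBE0-D3(BJ)/def2-SVP, 10.0 kcal/mol at PBE0-D3(BJ)/def2-TZVP, 15.0 kcal/mol at ωB97X-D/def2-SVP and 16.4 kcal/mol at ωB97M-V/def2-TZVP. Set against the level of the geometries, from B3LYP-D3(BJ)/def2-SVP to PBE0-D3(BJ)/def2-SVP//B3LYP-D3(BJ)/def2-SVP the barrier, counted from the separated molecules, rises by 4.3 kcal/mol; both barriers are in electronic energy in the gas phase. For the same functional with the other basis set, from B3LYP-D3(BJ)/def2-SVP to PBE0-D3(BJ)/def2-TZVP//B3LYP-D3(BJ)/def2-SVP the barrier, counted from the separated molecules, rises by 5.9 kcal/mol; both barriers are in electronic energy in the gas phase. Third in the comparison, from B3LYP-D3(BJ)/def2-SVP to ωB97X-D/def2-SVP//B3LYP-D3(BJ)/def2-SVP the barrier, counted from the separated molecules, rises by 10.9 kcal/mol; both barriers are in electronic energy in the gas phase.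

Where does the step lead? The path has a reaction energy of -31.0 kcal/mol in electronic energy between the minima at the two ends of the path at B3LYP-D3(BJ)/def2-SVP in the gas phase. The step has a reaction energy of -33.7 kcal/mol in electronic energy between the minima at the two ends of the path at ωB97M-V/def2-TZVP//B3LYP-D3(BJ)/def2-SVP in the gas phase.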